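How high is the barrier to each lactone when `O=C=CCl` meets `O=CCC1CCCC1`, the cis one and the trans one?

Good question, and we can begin with the drawings alone. Take the ketene, `O=[C:6]=[CH:5]Cl`. C5 carries the chlorine and one hydrogen and is doubly bonded to C6, and C6 also carries the ketene oxygen. Now take the aldehyde, `C1CCC(C[CH:9]=[O:4])C1`. C9 carries one hydrogen and the cyclopentylmethyl group and is doubly bonded to O4. Notice where the groups stand: the chlorine is on C5, the chain is on C9, and these two carbons are the ones that meet.

A note on terms as we go on: by bond order is meant the Wiberg bond order in the IAO basis, by charge the IAO charge, at B3LYP-D3(BJ)/def2-SVP.

Now the fork. Two bonds form, C5-C9 and C6-O4, while C5-C6 and C9-O4 each drop to a single bond. Each product is a lactone with a four-membered ring. The atoms that join are the same on both paths, and what tells the paths apart is their name. The trans path is `O=[C:6]=[CH:5]Cl.C1CCC(C[CH:9]=[O:4])C1>>O=[C:6]1[C@@H:5](Cl)[C@H:9](CC2CCCC2)[O:4]1`, and the cis path is `O=[C:6]=[CH:5]Cl.C1CCC(C[CH:9]=[O:4])C1>>O=[C:6]1[C@H:5](Cl)[C@H:9](CC2CCCC2)[O:4]1`. Compare the two drawn products and you will find the difference at C5, the carbon with the chlorine, while C9 is drawn alike in both.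

Here is what could be expected from the drawings alone. The forecaster pictured the chlorine on C5 lying over the aldehyde carbon with its chain on the cis path. On the trans path the chlorine would lie over the aldehyde hydrogen. The forecaster reasoned that the polarizable chlorine would interact favourably with the carbon-carbon bonds of that chain. The forecaster judged that a flexible primary chain would bring only a small penalty to the cis arrangement. The forecaster expected that the cis lactone path would have the lower barrier.

Now for energies: unless something else is named, an energy here is an electronic energy at ωB97M-V/def2-TZVP on geometries from B3LYP-D3(BJ)/def2-SVP in the gas phase, and a barrier is counted from the complex of the two partners. On the height of the two barriers, the blind forecast that the cis lactone path would have the lower barrier does not hold: the barrier in electronic energy above the complex of the two partners at ωB97M-V/def2-TZVP//B3LYP-D3(BJ)/def2-SVP in the gas phase on the cis lactone path, 21.2 kcal/mol, and that on the trans lactone path, 20.6 kcal/mol, are about the same.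

Let us walk each path up to its saddle point, beginning with trans. The optimised structure has lengths of 2.44 Å for C5-C9 and 1.67 Å for C6-O4 at the transition state of the trans lactone path. Its atoms carry a charge of 0.23 e on C9 and a charge of -0.32 e on O4. The cis path comes next, and its structure shows lengths of 2.35 Å for C5-C9 and 1.78 Å for C6-O4 at the transition state of the cis lactone path. Here the atoms carry a charge of 0.25 e on C9 and a charge of -0.38 e on O4. Where do these saddle points lie along their paths? The transition state is early in both paths.

Now lay the two barriers beside each other. The barrier in electronic energy above the complex of the two partners at ωB97M-V/def2-TZVP//B3LYP-D3(BJ)/def2-SVP in the gas phase of the trans lactone path and that of the cis lactone path lie 0.6 kcal/mol apart, which counts as about the same. The trans lactone path and the cis lactone path lie too close to name a winner.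

What, then, sets the two structures apart? Begin with the carbon-carbon bond: C5-C9 at the transition state of the cis lactone path, 2.35 Å, is shorter than that bond at the transition state of the trans lactone path, 2.44 Å. Turn to the carbon-oxygen bond, and C6-O4 at the transition state of the trans lactone path, 1.67 Å, is shorter than that bond at the transition state of the cis lactone path, 1.78 Å. For the atoms, the charge on O4 at the transition state of the trans lactone path, -0.32 e, is more positive than that at the transition state of the cis lactone path, -0.38 e. The remaining charges are quickly told: the two paths are about the same in the charge on C5 and the charge on C6, all at the transition state.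

Where does each path end? The reaction energy in electronic energy between the minima at the two ends of the path at ωB97M-V/def2-TZVP//B3LYP-D3(BJ)/def2-SVP in the gas phase on the cis lactone path, -33.9 kcal/mol, and that on the trans lactone path, -34.2 kcal/mol, are about the same.

One more pair of numbers lets you see for yourself how the picture looks with the method behind the geometries. The calculation also reports a barrier of 19.5 kcal/mol in electronic energy above the complex of the two partners at B3LYP-D3(BJ)/def2-SVP in the gas phase on the cis lactone path. Beside it stands a barrier of 18.4 kcal/mol in electronic energy above the complex of the two partners at B3LYP-D3(BJ)/def2-SVP in the gas phase on the trans lactone path.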